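Notes to self on this ketene pair. Groups first. In `CCC=[C:2]=[O:6]` an ethyl group hangs on the carbon next to C2; C2 is the middle carbon of the ketene unit, double-bonded to O6 on one side and to that ethyl-bearing carbon on the other. In `CC(C)(C)[CH:5]=[C:9]=O` a tert-butyl group and one hydrogen sit directly on C5, and C5 is double-bonded to C9, the middle carbon of this second ketene unit, which also carries an unlabelled oxygen. Neither molecule has a formal charge.

The reaction as drawn: `CCC=[C:2]=[O:6].CC(C)(C)[CH:5]=[C:9]=O>>CC/C=[C:2]1\[O:6][C:9](=O)[C@H:5]1C(C)(C)C`.

The product has a four-membered ring of three carbons and one oxygen. Going round it: C2, O6, C9, C5, and back to C2. Two bonds form: C5-C2 joins the tert-butyl-bearing carbon to the middle carbon of the ethyl ketene, and C9-O6 joins the middle carbon of the tert-butyl ketene to the oxygen of the ethyl ketene. C5-C9 drops to a single bond, and C2-O6 drops to a single bond. So the tert-butyl ketene reacts across its carbon-carbon double bond and the ethyl ketene across its carbon-oxygen double bond.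

What stays: C2 keeps its double bond to the ethyl-bearing carbon, now outside the ring, and C9 keeps its double bond to the unlabelled oxygen, also outside the ring. O6 now stands between C2 and C9; C9, O6 and the unlabelled oxygen form an ester group within the ring. C5 ends up with four different groups, hydrogen, tert-butyl, C2 and C9, so it is a stereocentre.

Energies are electronic, at B3LYP-D3(BJ)/def2-SVP; the barrier is counted from the complex of the two partners; each number in a solvent rests on single points at the gas-phase geometries and is set against the gas phase; 0.5 kcal/mol or less counts as about the same. The calculation finds for this step a barrier of 23.4 kcal/mol in the gas phase. The conductor-like model lowers the barrier by 5.3 kcal/mol in acetonitrile and lowers it by 2.8 kcal/mol in toluene. SMD lowers the barrier by 5.3 kcal/mol in acetonitrile and lowers it by 2.4 kcal/mol in toluene. Which of the two continuum models is used, the conductor-like one or SMD, moves the barrier by no more than 0.5 kcal/mol for either solvent. The charges are IAO charges. As drawn, the labelled atoms are C2 and O6 of the ethyl ketene and C5 and C9 of the tert-butyl ketene: C5-C2 and C9-O6 form, while C5-C9 and C2-O6 drop to single bonds. Signs aside, the labelled atoms bear 0.11 e more charge at the transition state than at the reactant end of the path. Take 100 steps computed alike whose labelled atoms bear over 0.10 e more charge, signs aside, at the transition state: acetonitrile in the conductor-like model lowers the barrier in 64 of them, leaves it about the same in 20 and raises it in 16; this step is among the 64 with the lower barrier; in SMD acetonitrile lowers this step's barrier.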